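`C[S@@:1](=O)[O:2][CH2:3][C:8]#[C:7]c1cccc(Cl)c1`

Bonds to deal with: C7-S1 has to be made and C3-O2 has to be broken, in `C[S@@:1](=O)[O:2][CH2:3][C:8]#[C:7]c1cccc(Cl)c1>>C[S@@:1](=O)(=[O:2])[C:7](c1cccc(Cl)c1)=[C:8]=[CH2:3]`. As drawn, from left to right, this step is a [2,3] rearrangement of a propargyl sulfinate to an allenyl sulfone.

The reactant is a methyl sulfinate ester of a propargyl alcohol. S1 carries a methyl group, a doubly bonded oxygen and the singly bonded O2. O2 is bonded to C3, a methylene carbon with two hydrogens, and C3 is attached to C8, one end of the carbon-carbon triple bond C7-C8. The other end, C7, bears a phenyl ring with a chlorine meta to the point of attachment. C7 and S1 share no bond in the reactant; they are the two ends of the open chain S1, O2, C3, C8, C7. At the saddle point these five reacting atoms form a ring of five atoms. In the product, C3-O2 is gone and C7-S1 is the new bond. O2-S1 rises to a double bond, which gives S1 two doubly bonded oxygens beside its methyl group and C7. C8-C3 rises to a double bond, C7-C8 is now a double bond as well, and C8 stands between the two. C3 is a terminal methylene, and C7 bears the sulfonyl sulfur and the aryl ring.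

One level throughout, B3LYP-D3(BJ)/def2-SVP, geometries and harmonic frequencies included; 298.15 K, an ideal gas at 1 atm; in this class one molecule passes through the saddle point; each barrier is taken from the reactant at its lowest located minimum. To the electronic barrier are added the changes in zero-point energy and thermal enthalpy and the entropy term, which is minus the temperature times the change in entropy. In electronic energy the barrier is 33.4 kcal/mol, in free energy 35.8 kcal/mol: this step's correction comes to +2.4 kcal/mol. 30 steps counted for the class: a median correction of +1.6 kcal/mol, four in five between 0.0 kcal/mol and +2.3 kcal/mol; this step's correction lies over that range. For a further step of the class: its electronic barrier plus 1.6 kcal/mol, margin 1.6 kcal/mol: enough in at least four of five counted steps. The rule's answer for this step is 35.0 kcal/mol, the calculated barrier 35.8 kcal/mol; they part by 0.8 kcal/mol: inside the margin; the margin is the greater distance from the median to an end of the range, so a step past the end nearer the median may still fall inside it. Oxidised sulfur needs a larger basis than def2-SVP. On the same geometries the more reliable ωB97M-V/def2-TZVP gives this step an electronic barrier of 27.9 kcal/mol.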